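In `C/[CH:6]=[CH:7]/[CH:2]=[CH2:1].C/[CH:5]=[CH:9]/C=O>>C[C@@H:6]1[CH:7]=[CH:2][CH2:1][C@H:5](C)[C@H:9]1C=O`, the bonds to be made are C1-C5 and C6-C9. The step drawn here, read from left to right, is a Diels-Alder reaction. On the left stand two open-chain molecules. The diene `[CH2:1]=[CH:2]/[CH:7]=[CH:6]/C` has its double bonds at C1-C2 and C6-C7, and these are linked by C2-C7, drawn as a single bond. Its terminal atom C1 is a methylene end, and its other terminal atom, C6, carries a methyl group. The unsaturated aldehyde `C/[CH:5]=[CH:9]/C=O` has its carbon-carbon double bond at C5-C9, with a methyl group on C5 and the formyl group on C9. On the right stands one molecule, `C[C@@H:6]1[CH:7]=[CH:2][CH2:1][C@H:5](C)[C@H:9]1C=O`, whose six-membered carbon ring is closed by the two new bonds. C1-C5 forms between the methylene end of the diene and the methyl-bearing carbon of the aldehyde, and C6-C9 forms between the methyl-bearing carbon of the diene and the formyl-bearing carbon of the aldehyde. C1-C2 drops to a single bond, C6-C7 drops to a single bond, and C5-C9 drops to a single bond. C2-C7 rises to a double bond, the one double bond of the ring. In the product, C5, C6 and C9 are stereocentres, each drawn with a defined configuration. The class is one in which two molecules become one; the geometries, the harmonic frequencies and the energies all come from one level, B3LYP-D3(BJ)/def2-SVP in the gas phase; a reaction energy here is the product side's energy less the reactant side's, taken between the separate, relaxed molecules of the two sides; each species counts as an ideal gas at 1 atm, 298.15 K. This step's reaction energy: -37.8 kcal/mol in electronic energy, -18.9 kcal/mol in free energy; the correction is +18.9 kcal/mol. +15.1 kcal/mol is the entropy term by itself: two freely moving molecules have become one, which trades translation and rotation for vibration; the remaining +3.8 kcal/mol of the correction comes from zero-point energy and thermal enthalpy. Over 22,021 computed steps of every class in which two molecules become one (up to 28 non-hydrogen atoms), the median correction is +18.1 kcal/mol, four in five from +16.1 kcal/mol to +19.7 kcal/mol; so a step of no known class is estimated by its electronic reaction energy plus 18.1 kcal/mol, with 2.0 kcal/mol as the margin. The margin is too narrow for some kinds of joining, though, whose correction is only about 15 kcal/mol. In this class by itself 4,078 steps are counted: a median correction of +18.9 kcal/mol, with four in five from +17.3 kcal/mol to +19.7 kcal/mol; the step told here stands inside that range. On a further step of the class the estimate of the reaction energy in free energy is its electronic reaction energy plus 18.9 kcal/mol, give or take 1.6 kcal/mol, that range's farthest reach from its median; the two margins come from how far the corrections scatter; the error of the level itself is in neither. For this step the count of molecules alone leads to -19.7 kcal/mol, the calculation to -18.9 kcal/mol: a gap of 0.8 kcal/mol, inside the count's margin of 2.0 kcal/mol. The class's rule on this step: -37.8 kcal/mol plus 18.9 kcal/mol gives -18.9 kcal/mol, which is the computed value to the tenth; the nearer estimate is the class's.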